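In `C/[C:5]([N:6]=[N+:2]=[N-:7])=[N:4]\c1ccc(C(F)F)cc1>>C[c:5]1[n:6][n:2][n:7][n:4]1-c1ccc(C(F)F)cc1` one bond has to be made and none has to be broken outright: N4-N7 forms. The other changes are changes of bond order: N4-C5 and N6-N2 drop to single bonds, and C5-N6 rises to a double bond. The reactant, `C/[C:5]([N:6]=[N+:2]=[N-:7])=[N:4]\c1ccc(C(F)F)cc1`, is a single molecule that holds both ends of the new bond. C5 carries the methyl group, a single bond to N6 and a double bond to N4. N4 carries a phenyl ring with a difluoromethyl group para to that nitrogen. The atoms N6, N2 and N7 make up an azide group: N2 is double-bonded to both its neighbours and bears a formal plus charge, and N7, at the end of the group, bears a formal minus charge. The double bond at C5 is drawn with the aryl ring on the side of the methyl group, opposite the azide group. Read along the atoms, N4, C5, N6, N2 and N7 form an open chain with N4 and N7 as its two ends, so a bond between those ends closes a ring. The product, `C[c:5]1[n:6][n:2][n:7][n:4]1-c1ccc(C(F)F)cc1`, is that ring, a tetrazole of five atoms, one carbon and four nitrogens, with the methyl group on C5 and the aryl ring on N4. In a Kekulé drawing of it, C5 keeps one double bond, now to N6, and N4 has three single bonds, to C5, to N7 and to the aryl ring. The formal charges of the azide group are gone on this side of the arrow. No bond of the aryl ring, the difluoromethyl group or the methyl group changes.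

Energies are electronic, at B3LYP-D3(BJ)/def2-SVP; the barrier is counted from the minimum at the reactant end of the path; each number in a solvent rests on single points at the gas-phase geometries and is set against the gas phase; 0.5 kcal/mol or less counts as about the same. The calculation finds a barrier of 14.5 kcal/mol in the gas phase. With the conductor-like model, acetonitrile lowers the barrier by 0.5 kcal/mol; toluene lowers it by 0.3 kcal/mol: both count as about the same as in the gas phase. With SMD, acetonitrile lowers the barrier by 1.3 kcal/mol; toluene lowers it by 0.9 kcal/mol. For acetonitrile SMD leaves the barrier 0.8 kcal/mol below the conductor-like model's, the larger of the two gaps between the models. The charges are IAO charges. The labelled atoms are C5, the carbon that bears the methyl group, N4, the nitrogen that bears the aryl ring, and the azide nitrogens N6, N2 and N7, and the bonds that change at them are N4-N7, C5-N6, N4-C5, N6-N2 and N2-N7. Signs aside, the labelled atoms bear 0.26 e less charge at the transition state than at the reactant end of the path. Of every 100 steps computed alike whose labelled atoms bear over 0.10 e less charge, signs aside, at the transition state, acetonitrile in the conductor-like model lowers the barrier in 31, leaves it about the same in 35 and raises it in 34: this step is one of the 35 with about the same barrier; in SMD acetonitrile lowers this step's barrier.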